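What sits on the reacting atoms in `Fc1cccc([N:2]=[N+:7]=[N-:1])c1.CO/[CH:8]=[CH:3]/C=O>>CO[C@H:8]1[N:2](c2cccc(F)c2)[N:7]=[N:1][C@@H:3]1C=O`? N2 carries the fluorophenyl ring, N7 stands in the middle of the nitrogen chain, and N1 is the terminal nitrogen, with no substituent. On the other partner, C8 carries the methoxy group and C3 carries the aldehyde group. The step drawn here, read from left to right, is a 1,3-dipolar cycloaddition of an azide to an alkene. Two bonds form, N2-C8 and N1-C3, and they close a ring of five atoms: C8, N2, N7, N1 and C3. C8-C3 drops to a single bond, and N2-N7 drops to a single bond.

A drawing carries no energy, so what has to be known next? The place where the structures come from, for a start. The saddle point and the minima on both sides were optimised at B3LYP-D3(BJ)/def2-SVP in the gas phase, and at that saddle point the reacting atoms form a ring of five atoms. Every other level is a single point on those structures. Two questions stay open. How high is the barrier, and how far does that figure depend on the level named beside it?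

Before any figure, what is it a figure of? Energies are given in electronic energy at B3LYP-D3(BJ)/def2-SVP in the gas phase and a barrier is counted from the separated molecules, unless something else is named. For the optimised structures, the calculation gives a barrier of 13.5 kcal/mol in electronic energy above the separated molecules at B3LYP-D3(BJ)/def2-SVP in the gas phase. The first single point brings a barrier of 21.5 kcal/mol in electronic energy above the separated molecules at B3LYP/def2-SVP//B3LYP-D3(BJ)/def2-SVP in the gas phase. The second brings a barrier of 19.5 kcal/mol in electronic energy above the separated molecules at ωB97X-D/6-311+G(d,p)//B3LYP-D3(BJ)/def2-SVP in the gas phase. A further single point gives a barrier of 22.8 kcal/mol in electronic energy above the separated molecules at ωB97X-D/def2-TZVP//B3LYP-D3(BJ)/def2-SVP in the gas phase.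

What about the two ends of the step, the separate molecules and the product? The optimised minima carry a reaction energy that comes to -20.3 kcal/mol in electronic energy between the separate, relaxed molecules of the two sides at B3LYP-D3(BJ)/def2-SVP in the gas phase. The first single point brings a reaction energy that comes to -12.0 kcal/mol in electronic energy between the separate, relaxed molecules of the two sides at B3LYP/def2-SVP//B3LYP-D3(BJ)/def2-SVP in the gas phase. Next comes a reaction energy that comes to -24.3 kcal/mol in electronic energy between the separate, relaxed molecules of the two sides at ωB97X-D/6-311+G(d,p)//B3LYP-D3(BJ)/def2-SVP in the gas phase. The remaining single point gives a reaction energy that comes to -20.6 kcal/mol in electronic energy between the separate, relaxed molecules of the two sides at ωB97X-D/def2-TZVP//B3LYP-D3(BJ)/def2-SVP in the gas phase.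

A list of barriers still leaves the distances to be stated. What does the dispersion term contribute at the level of the geometry? At B3LYP-D3(BJ)/def2-SVP, in electronic energy, the D3(BJ) dispersion term lowers the barrier, counted from the separated molecules, by 8.0 kcal/mol. And what separates the other two levels from that one? Going from B3LYP-D3(BJ)/def2-SVP to ωB97X-D/6-311+G(d,p)//B3LYP-D3(BJ)/def2-SVP, in electronic energy in the gas phase, raises the barrier, counted from the separated molecules, by 6.0 kcal/mol. Going from B3LYP-D3(BJ)/def2-SVP to ωB97X-D/def2-TZVP//B3LYP-D3(BJ)/def2-SVP, in electronic energy in the gas phase, raises the barrier, counted from the separated molecules, by 9.3 kcal/mol.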